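`C[C:6]1=[CH:4][CH2:9][CH:10]=[C:2](c2ncco2)[CH2:11]1`

Take the bonds H9-H11, H9-C9 and C11-H11 in this reaction: `C[C:6]1=[CH:4][CH2:9][CH:10]=[C:2](c2ncco2)[CH2:11]1>>C[c:6]1[cH:4][cH:9][cH:10][c:2](-c2ncco2)[cH:11]1.[H][H]`. As drawn, from left to right, this step is a loss of dihydrogen from a cyclohexa-1,4-diene to an arene. Which bond is new? H9-H11 forms, joining two hydrogen atoms into the second product, while H9-C9 and C11-H11 break. Where do you find those two hydrogens in the reactant? C9 and C11 are the two ring carbons that each carry two hydrogens, and they stand opposite each other in the six-membered ring. What stands next to them? C9 has C4 and C10 as neighbours, each with one hydrogen. C11 lies between C6, which carries the methyl group, and C2, which carries an oxazole ring, joined through the carbon between its nitrogen and its oxygen. Now look at the ring bonds. C9-C4, C9-C10, C6-C11 and C11-C2 are drawn single in the diene and gain double-bond character in the arene. C4-C6 and C2-C10 are drawn double in the diene, and the arene draws all six ring bonds alike. No structure was relaxed in a solvent model: each such model acts on the gas-phase geometries as they are; each barrier stands above the reactant at its lowest located minimum; the level is B3LYP-D3(BJ)/def2-SVP throughout, and the kind of energy is electronic. From the gas phase to a conductor-like polarizable continuum model of toluene this step's barrier goes from 47.3 kcal/mol to 47.2 kcal/mol: a change of -0.1 kcal/mol. Across the 117 steps counted in this class, a median shift of -0.2 kcal/mol is found, and a span of -0.3 kcal/mol to -0.1 kcal/mol for eight of ten; this step belongs to those counted and lies at the upper edge of that span. If a further step of this class is in question, the barrier in the gas phase less 0.2 kcal/mol serves as the estimate of the one in the conductor-like model of toluene; the margin on that is 0.1 kcal/mol, the farthest that the span runs from its median; what the margin covers is the shift's spread among the counted steps, not a model's error. Carried out on this step, the rule gives 47.3 kcal/mol less 0.2 kcal/mol, that is 47.1 kcal/mol; in the conductor-like model of toluene the calculation finds 47.2 kcal/mol, so that 0.1 kcal/mol lies between the two, inside the margin; the barrier in the gas phase, left as it is, lies just as far from the value computed in the conductor-like model of toluene, 0.1 kcal/mol.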